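`O[NH:4][NH:6][NH2:8]` is the starting structure of the first reaction, and `C[C@@H:2]([CH:11]=O)[CH:3](O)[OH:10]` is the starting structure of the second reaction. The former is an open chain of nitrogen atoms with a hydroxyl group at one end and an amino group at the other. N4 bears the hydroxyl group and the hydrogen H4, N6 is the middle nitrogen with a hydrogen of its own, and N8 is the amino nitrogen, with H8 among its hydrogens. The latter is a carbon chain: C2 is a stereocentre that bears a methyl group, the aldehyde carbon C11 and C3, and C3 bears two hydroxyl groups, the oxygen of one being O10. Neither structure contains a ring, and neither is drawn with a formal charge. Hydrogen sits on every nitrogen and on the hydroxyl oxygen of the nitrogen chain; on the carbon chain it sits on the methyl group, on C2, C3 and C11, and on both hydroxyl oxygens, and the aldehyde oxygen bears none.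

The first reaction ends in `[H][H]` and `[H]/[N:8]=[NH+:6]\[N-:4]O`. The bond H8-H4 forms, N4-H4 breaks and N8-H8 breaks, all in the same step, and N6-N8 rises to a double bond. A hydrogen from each end of the chain leaves in a hydrogen molecule, and the three nitrogen atoms stay joined. The hydroxyl group stays on N4, and N6 and N8 each keep a hydrogen. The drawn product has a formal negative charge on N4 and a formal positive charge on N6. New at the end of the first reaction are a bond between two hydrogen atoms, a double bond between nitrogen atoms and a pair of opposite formal charges. At the transition state the reacting atoms form a ring of five atoms: H4, N4, N6, N8 and H8, in that sequence.

The second reaction ends in `C/[CH:2]=[CH:3]\O` and `O=[CH:11][OH:10]`. Here C2-C11 breaks and C3-O10 breaks in the same step, C11-O10 forms, and C3-C2 rises to a double bond. O10 passes from C3 to C11 and takes its hydrogen along. C11 keeps its hydrogen and its aldehyde oxygen, and with O10 attached it has become the carbon of formic acid. C2 and C3 stay joined, with the methyl group on C2 and the other hydroxyl group on C3, and they make up an enol in which the stereocentre at C2 is gone. New at the end of the second reaction are a carbon-carbon double bond and a carboxylic acid group, and the carbon chain has been cut. At the transition state the reacting atoms form a ring of four atoms: C2, C3, O10 and C11, in that sequence.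

In each reaction one bond forms and two break, and in each a bond between heavy atoms rises to a double bond. The heavy atoms at the changing bonds are nitrogen alone in the first reaction, carbon and oxygen in the second. What moves in the first reaction is hydrogen, and what moves in the second is a hydroxyl group. Side by side, one or more of the bonds that form or break in the first reaction end at a hydrogen atom, in the second reaction none does; both start from one molecule and end as more than one; the two are paired because their electronic barriers lie within 5.0 kcal/mol, their heavy atoms within three, they share no molecule and are not of one class. Along the nitrogen chain the hydrogens that change partners stand at the two ends, and in the carbon chain every hydrogen stays on the atom that bears it.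

Each barrier is counted from the minimum at the reactant end of the path; all stand at ωB97M-V/def2-TZVP on geometries from B3LYP-D3(BJ)/def2-SVP in the gas phase. A frequency calculation at B3LYP-D3(BJ)/def2-SVP gives the zero-point and thermal terms; the temperature is 298.15 K. For the first reaction, in kcal/mol: 60.7 in electronic energy, 55.6 with zero-point energy, 55.0 as an enthalpy, 56.4 as a free energy (harmonic, 1 atm), 56.3 as a free energy (low modes after Grimme, 1 M). The second reaction's barrier in kcal/mol: electronic energy 55.7; with zero-point energy 54.5; enthalpy 54.1; free energy (harmonic, 1 atm) 55.2; free energy (low modes after Grimme, 1 M) 55.1. Moving the standard state from 1 atm to 1 M leaves both free-energy barriers as they are: in each reaction one species goes in and one saddle point comes out. The low modes' treatment after Grimme moves the first reaction's barrier by -0.1 and the second's by -0.1 kcal/mol in the last step, apart from the standard state.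

In electronic energy the first reaction's barrier is the higher by 5.0 kcal/mol, in free energy (low modes after Grimme, 1 M) by 1.2 kcal/mol: the gap has shrunk by 3.8 kcal/mol. Zero-point energy gives -3.9, the step to enthalpy -0.2, the step to free energy +0.3 and the last step 0.0 kcal/mol to the first reaction's barrier less the second's; a plus raises the first reaction's barrier against the second's. No other step moves the gap as far as zero-point energy does; among pairs of this kind (a hydrogen at the changing bonds in one reaction alone; both from one molecule to more than one) chosen as this one is, computed alike, in which one step leads at all, it is that step in 81 of every 100. Zero-point energy shifts the first reaction's barrier by -5.1 and the second reaction's by -1.2 kcal/mol; the lower of the two steps is the first reaction's.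

In the nitrogen chain, N8-H8 sits at the amino end, opposite the end that bears the hydroxyl group. Before anything changes the first reaction has five bonds to hydrogen as drawn, the second eight. The first reaction has five modes above 2,500 cm-1 in the reactant and three at the saddle point; the second has eight and eight; in both the first count equals the number of bonds to hydrogen atoms; N4-H4 and N8-H8, the two bonds to hydrogen that break in the first reaction, stand beside two such modes that are missing at its saddle point; the second reaction has no bond to hydrogen that breaks and keeps every such mode. The modes above 2,500 cm-1 move the first reaction's barrier by -10.2 and the second's by +0.2 kcal/mol: the first reaction's part is the lower; all other modes together move the first's by +5.1 and the second's by -1.4 kcal/mol. In this pair, as in 82 of 100 of its kind, the lower zero-point step is that of the reaction with a hydrogen among the atoms whose bonds form or break; here every pair of the kind is counted, whichever step leads, and only the two zero-point steps are compared. The modes above 2,500 cm-1 are the stretches of the bonds to hydrogen; in the first reaction the two bonds to hydrogen that break have no such stretch at the saddle point, and these stretches' zero-point energy comes off the barrier; of the gap of 10.4 kcal/mol that the modes above 2,500 cm-1 put between the two zero-point steps, all other modes together close 6.5 kcal/mol again.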